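I start from the drawing. The methoxymethyl member is `C=C/[CH:7]=[N+:2](/C)[CH2-:5].COCC[C:1]#[CH:3]>>C=C[C@H:7]1[N:2](C)[CH2:5][CH:3]=[C:1]1CCOC`. In `C=C/[CH:7]=[N+:2](\[CH2-:5])C`, C7 carries a vinyl group, N2 carries a methyl group, and C5 is a methylene end. In the alkyne `[CH:3]#[C:1]CCOC`, C3 is the terminal carbon and C1 carries the chain.

The methoxycarbonyloxy member keeps `C=C/[CH:7]=[N+:2](\[CH2-:5])C` and takes the alkyne `[CH:3]#[C:1]COC(=O)OC`. In both alkynes a methylene sits on C1. That methylene holds the methoxymethyl group in one member and the methoxycarbonyloxy group in the other. Two bonds form: C7-C1 and C5-C3. The product holds a ring of five atoms. C1 takes a new bond, and the change sits one atom off C1.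

What does a change at that spot do to the barrier? Does it touch C7-C1, the bond at its own end? Does it touch C5-C3, at the far end? Where does each step finish?

I take the barrier now. The level is ωB97M-V/def2-TZVP//B3LYP-D3(BJ)/def2-SVP in the gas phase, the energies are given in electronic energy and a barrier is counted from the separated molecules, unless something else is named. In the calculation, from the methoxymethyl member to the methoxycarbonyloxy member the barrier in electronic energy above the separated molecules at ωB97M-V/def2-TZVP//B3LYP-D3(BJ)/def2-SVP in the gas phase goes down by 5.6 kcal/mol, from 3.0 kcal/mol to -2.6 kcal/mol.

Now the transition state, where the reacting atoms form a ring of five atoms in each member. I ask about C7-C1, then C5-C3. How long are they? C7-C1 at the transition state of the methoxymethyl member, 2.66 Å, is longer than C5-C3, 2.31 Å. I turn to the other member. C5-C3 at the transition state of the methoxycarbonyloxy member, 2.34 Å, is shorter than C7-C1, 2.67 Å.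

Next I want progress, and I fix the scale for it: bond orders are Wiberg bond orders in the IAO basis, at B3LYP-D3(BJ)/def2-SVP. Setting the members side by side, I find that the two members are about the same in the C7-C1 distance, the C5-C3 distance, the share of its change in bond order that C7-C1 has made and the share of its change in bond order that C5-C3 has made, all at the transition state. I take that as the finding for these two bonds.

Where on the path does the saddle point lie? The transition state is early in both members.

Where does each step end? In the computed energies, the reaction energy in electronic energy between the separate, relaxed molecules of the two sides at ωB97M-V/def2-TZVP//B3LYP-D3(BJ)/def2-SVP in the gas phase for the methoxycarbonyloxy member, -85.5 kcal/mol, is lower than that for the methoxymethyl member, -81.1 kcal/mol.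

One more look at the two barriers, at the level that made the geometries. The barrier in electronic energy above the separated molecules at B3LYP-D3(BJ)/def2-SVP in the gas phase for the methoxycarbonyloxy member, -5.1 kcal/mol, is lower than that for the methoxymethyl member, -0.1 kcal/mol.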